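`c1(N)[c:1]([C:5]#N)[c:9]([c:10]2c([C@H](CC[CH2:6]2)C)n1)-[c:2]1[n:8](cc[cH:3]1)[CH3:4]`

On both sides of the step every bond stays in place: the pyridine ring stays fused to the saturated six-membered ring with its methyl group, the amino group stays on the pyridine, and the pyrrole stays attached through C2. Start and end carry the same drawing, `c1(N)[c:1]([C:5]#N)[c:9]([c:10]2c([C@H](CC[CH2:6]2)C)n1)-[c:2]1[n:8](cc[cH:3]1)[CH3:4]`, and they differ only in how the two rings face each other. The moving part is the bond C9-C2, which joins the pyridine carbon C9 to the pyrrole carbon C2. The motion is a biaryl-type turn through the plane. Around C9-C2, C10 belongs to a fused ring, C1 bears a cyano group, N8 bears a methyl group and C3 bears a hydrogen. Going through the plane brings C10 past C3 and C1 past N8.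

The forecaster saw C9 as fully flanked and judged the cyano group slim and linear, in contrast to the methylene of the saturated ring and the methyl group on N8. The start was taken to be strongly turned, as the methyl group and the methylene could not both stay clear of the opposite ring, while the pull between the electron-rich pyrrole and the electron-poor cyanopyridine, together with the outward splay of the five-membered ring, was thought to stop the rings short of a right angle. This passage seemed the easier of the two ways through, as it paired the methyl group with the slender cyano group and avoided methyl against methylene. Even so, the forecaster pictured the methyl group pressing on C5, the cyano group bending away, and H3 and H6 colliding on the other side. The bond C9-C2 was expected to stretch, the rings to buckle slightly, and the saturated ring to pucker and move H6 aside. The wide exterior angles of the pyrrole, the small profile of the cyano group and some regained overlap between the rings were judged to relieve much of the strain, which led the forecaster to a moderate barrier.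

The neural network potential OrbMol v2 gave energies and geometries. The angle between the two ring planes is about 60° at the outset, 6° at the top and about 70° at the finish. For the twist at the start the guess came to 70°, about 10° too wide. The potential imitates ωB97M-V/def2-TZVPD. At the top the torsion C10-C9-C2-N8 comes to 180°. Where C10 passes C3, H6···H3 closes to 1.84 Å at the top. At the top, where C1 meets N8, C5···H4 is down to 2.42 Å. At the outset the angle C1-C9-C2 is 120°, at the top 126°, at the finish 119°. C9-C2 runs from 1.47 Å at the outset to 1.48 Å at the top and to 1.48 Å at the finish. The energies of the passage come next. Barriers start from the starting form, as gas-phase electronic energy, where nothing else is named. The path crosses a saddle point 21.6 kcal/mol above the start in electronic energy, and the same passage carries a free energy barrier of 24.3 kcal/mol at 298 K (low modes after Grimme). One initial conformer underlies the barrier. The guess for the barrier in electronic energy, 17.0 kcal/mol, proved 4.6 kcal/mol too low. End minus start is 0.7 kcal/mol in electronic energy, too little to call one the lower. The free energy of the step at 298 K comes to 0.6 kcal/mol. Only this passage was computed, not the one that brings C10 past N8.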